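Two bonds have to form in `F[C:6]F.c1coc([C:5]2=[CH:8]CCC2)c1>>F[C:6]1(F)[C@@H:8]2CCC[C@:5]12c1ccco1`: C6-C8 and C6-C5. C8-C5 drops to a single bond. The step drawn here, read from left to right, is an addition of a singlet carbene to an alkene (cyclopropanation). Partner A is `F[C:6]F`, which bears C6, and partner B is `[CH:8]1=[C:5](c2ccco2)CCC1`, which bears C5 and C8.

I read the structures next. C6 carries two fluorine atoms and nothing else. C8 carries one hydrogen. C5 carries the furan ring and no hydrogen. The alkene is part of a five-membered ring. So the two alkene carbons are different, and C6 has to reach both.

I write down what is open. Does C6 reach C8 and C5 at the same pace? Which partner gives electrons? What does each partner pay in distortion? How high is the barrier, and where does the step end?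

I go to the saddle point now, and I fix my terms for it: the bond orders are of Wiberg's kind, in the IAO basis and the charges are IAO charges, at B3LYP-D3(BJ)/def2-SVP. The optimised transition state has C6-C8 at 2.09 Å and C6-C5 at 2.66 Å at the transition state. The finished ring has a C6-C8 distance of 1.48 Å at the product end of the path and a C6-C5 distance of 1.49 Å.

Which of the two has come further? At the transition state, C6-C5 is less advanced than C6-C8. The structure carries a bond order of 0.37 for C6-C8 at the transition state and a bond order of 0.20 for C6-C5. C6-C8 stands at 32% of its change in bond order, and C6-C5 stands at 17% of its change in bond order. Where does that place the saddle point? The transition state is early. I check the motion too. The saddle point has a single imaginary frequency of 226i cm-1. Of the stretching of the two forming bonds in the imaginary mode, C6-C8 makes up 79%.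

Now the electrons. Partner B has given up 0.19 e of charge at the transition state, and partner A has taken up 0.19 e of charge at the transition state. I look at the orbitals as well. The gap from the HOMO of partner A to the LUMO of partner B at B3LYP-D3(BJ)/def2-SVP, 7.5 eV, is larger than the gap from the HOMO of partner B to the LUMO of partner A at B3LYP-D3(BJ)/def2-SVP, 3.2 eV.

Now I need energies. The setting, unless another is named: electronic energy, ωB97M-V/def2-TZVP//B3LYP-D3(BJ)/def2-SVP, the gas phase, with a barrier measured from the separated molecules. What does it cost to bend each partner into shape? The electronic distortion energy of partner B at B3LYP-D3(BJ)/def2-SVP in the gas phase, 4.9 kcal/mol, is larger than that of partner A, 1.2 kcal/mol. And what do the distorted partners gain from each other? The calculation gives an electronic interaction energy of -10.6 kcal/mol between the two distorted partners at the transition state at B3LYP-D3(BJ)/def2-SVP in the gas phase.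

Now the question I have been holding: how high is the barrier? The climb comes out as a 3.4 kcal/mol barrier at ωB97M-V/def2-TZVP//B3LYP-D3(BJ)/def2-SVP in the gas phase, in electronic energy, above the separated molecules. Where does the step end? It ends with a -47.0 kcal/mol reaction energy at ωB97M-V/def2-TZVP//B3LYP-D3(BJ)/def2-SVP in the gas phase, in electronic energy, between the separate, relaxed molecules of the two sides.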